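`C[C+:5]1C[C@H:2]1[C-:6]=[NH:9]`

Student: How high is the barrier for moving H9 from N9 to C5 in this small ring, and how well can it be judged from the drawing alone?

Tutor: Let us begin with what the forecaster could see and what it could not. It had the two drawn structures, the list of changing bonds, the method and the medium. It had no geometry, no energy and no bond order. The reactant is `C[C+:5]1C[C@H:2]1[C-:6]=[NH:9]` and the product is `C[C@H:5]1C[C@H:2]1[C:6]#[N:9]`. As drawn, the reactant has a three-membered carbon ring in which C5 bears a methyl group and a formal positive charge. The neighbouring ring atom C2 bears C6, which has a formal negative charge and a double bond to N9, and N9 bears H9. In the product both formal charges are gone, the former H9 is bonded to C5, and C6 and N9 make up a cyano group. Between the two pictures N9-H9 breaks and C5-H9 forms. The reacting atoms H9, N9, C6, C2 and C5 form a ring of five atoms at the transition state.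

Now the reasoning from the drawing. The forecaster reasoned that the bond from nitrogen to hydrogen was already weak and that the acceptor carbon was a bare cation. It therefore expected that this bond would need only slight stretching before the new bond to carbon began to take over. The forecaster concluded that the transition state would look like the reactant, with the new bond from carbon to hydrogen expected to be still long. The barrier should then be small, the forecaster thought, and it assumed that the cost would come mainly from bringing the hydrogen over the edge of the small ring and from rotating the fragments into line.

Then the geometry. In the reactant the calculation gives an N9-H9 distance of 1.02 Å in the reactant as the data set optimised it, and in the product it gives a C5-H9 distance of 1.08 Å in the product as the data set optimised it. At the saddle point it gives 1.37 Å for N9-H9 and 1.62 Å for C5-H9 at the transition state, and the vibrational analysis there gives a single imaginary frequency of 1835i cm-1.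

A distance alone leaves open how much bonding is present. One convention is needed here: by bond order is meant the Wiberg bond order in the IAO basis, by charge the IAO charge, at B3LYP-D3(BJ)/def2-SVP on the data set's geometries. The calculation gives an N9-H9 bond order of 0.44 at the transition state and a C5-H9 bond order of 0.47. On the share of change: on average the two forming and breaking bonds stand at 48% of their change in bond order. The two neighbouring bonds in the five-atom ring show a C6-N9 bond order of 2.36 and a C2-C6 bond order of 1.19. The charges are worth a look too. The reactant has C5 with a charge of -0.22 e in the reactant as the data set optimised it and H9 with a charge of 0.28 e. The saddle point has C5 with a charge of -0.13 e at the transition state and H9 with a charge of 0.18 e.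

Now the energies, with their convention: barriers are counted from the reactant as the data set optimised it; unless something else is named they are given in electronic energy, in the gas phase, at ωB97X-D3/def2-TZVP. The data set of Grambow, Pattanaik and Green gives the geometries and the energies at ωB97X-D3/def2-TZVP; ours, on these geometries, are the bond orders, the charges and any energy named at B3LYP-D3(BJ)/def2-SVP; for the saddle point the set checked that the motion of the imaginary mode fits the bonds that change, and it reports no path followed down from it. The data set lists this step in the opposite direction: the side told here as the reactant is the one that it lists as the product, and the barrier told here is counted from the data set's own energies of the saddle point and of that side. For the transfer of H9 the calculation gives a 50.4 kcal/mol barrier in electronic energy at ωB97X-D3/def2-TZVP in the gas phase (above the reactant as the data set optimised it). Between the two sides it gives a reaction energy of -87.9 kcal/mol in electronic energy at ωB97X-D3/def2-TZVP in the gas phase (between the two sides as the data set optimised them). For the way back it gives a reverse barrier in electronic energy at ωB97X-D3/def2-TZVP in the gas phase (above the product as the data set optimised it) that comes to 138.3 kcal/mol.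

That leaves the comparison, item by item. On the breaking bond: the blind forecast of 1.12 Å for N9-H9 at the transition state is 0.25 Å shorter than the calculated value. On the forming bond: the forecast of 1.55 Å for C5-H9 is 0.07 Å shorter than the calculated value and counts as a hit. On the look of the saddle point: the blind forecast that the transition state would be early does not hold: this is a central transition state. On the height of the barrier: the blind forecast of 6.0 kcal/mol for the barrier in electronic energy at ωB97X-D3/def2-TZVP in the gas phase (above the reactant as the data set optimised it) lies 44.4 kcal/mol under the calculated value.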